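Let us put on the board what the forecaster could see, and what not. It had the drawn structures, the list of bonds that change, the level and the medium. It had no number from the calculation. The starting amine is `C/C=C(/C)CCN`, and with labels the whole step reads `C/[CH:1]=[C:8](/C)[CH2:4][CH2:6][NH2:7]>>C[CH2:1][C:8](C)=[CH2:4].[NH:7]=[CH2:6]`. The products are the alkene `[CH2:4]=[C:8](C)[CH2:1]C` and the imine `[CH2:6]=[NH:7]`. We can read the changes straight off the drawing. C1-H7 forms. N7-H7 breaks, and C4-C6 breaks as well. C6-N7 rises to a double bond, C4-C8 rises to a double bond, and C8-C1 drops to a single bond. The atoms C1, C8, C4, C6, N7 and H7 close a loop, so the reacting atoms form a ring of six at the transition state.

Now the reasoning toward the guesses. The forecaster reasoned that the climb would be costly, since a strong carbon-carbon single bond has to go while the new double bonds would be only partly developed at the top. The forecaster thought that the lone pair on nitrogen would help by pushing electron density toward the breaking bond. It reasoned that the hydrogen on nitrogen should be a more willing one to give away than a hydrogen on carbon. The two methyl groups were expected to stabilise C8 and C1 a little. Weighing these, the forecaster concluded that the cost should come out below that of a purely hydrocarbon case. For the geometry, the forecaster pictured the light hydrogen as moving easily, and it expected H7 to sit roughly midway with a slight lean toward C1. The forecaster thought that C4-C6 would be stretched substantially at that point. As to the place of the saddle point on the path, the forecaster judged that the cost of the step and the bond-making already done should balance, and it guessed central.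

We turn to the optimised saddle point, and we begin with the hydrogen. At the reactant end we have N7-H7 at 1.02 Å at the reactant end of the path. At the top the structure shows N7-H7 at 1.29 Å at the transition state and C1-H7 at 1.40 Å. H7 thus sits nearer to N7, so the guess of a slight lean toward C1 does not hold. The forecast of 1.45 Å for C1-H7 came out 0.05 Å too long, which counts as a hit. The motion along the reaction coordinate has a single imaginary frequency of 1461i cm-1.

Next the carbon-carbon bond. It starts with C4-C6 at 1.55 Å at the reactant end of the path, and the saddle point has C4-C6 at 2.26 Å at the transition state. For this distance, the forecast of 2.15 Å for C4-C6 came out 0.11 Å too short, which counts as a hit.

How far have the bonds come at that point? A word on conventions: charges are IAO charges and bond orders are Wiberg bond orders in the IAO basis, at B3LYP-D3(BJ)/def2-SVP. Bond by bond, C1-H7 has covered 45% of the way to its product bond order at the transition state, and N7-H7 has covered 49% of the way to its product bond order. For the third one, C4-C6 has covered 62% of the way to its product bond order. Over the set, the three forming and breaking bonds have made 52% of their change in bond order on average. The ring as a whole has a synchronicity of 0.90 at the transition state. On where the saddle point lies, the blind forecast that the transition state would be central holds: the saddle point is central.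

That leaves the height. For the energies, barriers are counted from the minimum at the reactant end of the path; unless something else is named they are given in electronic energy, in the gas phase, at ωB97M-V/def2-TZVP//B3LYP-D3(BJ)/def2-SVP. Between the two ends we find a reaction energy in electronic energy between the minima at the two ends of the path at ωB97M-V/def2-TZVP//B3LYP-D3(BJ)/def2-SVP in the gas phase that comes to 20.1 kcal/mol. Two other functionals come before the reference one. The geometry level yields a barrier of 47.8 kcal/mol in electronic energy above the minimum at the reactant end of the path at B3LYP-D3(BJ)/def2-SVP in the gas phase. A second single point returns a barrier of 53.1 kcal/mol in electronic energy above the minimum at the reactant end of the path at M06-2X/def2-TZVP//B3LYP-D3(BJ)/def2-SVP in the gas phase. The reference value is a barrier of 54.3 kcal/mol in electronic energy above the minimum at the reactant end of the path at ωB97M-V/def2-TZVP//B3LYP-D3(BJ)/def2-SVP in the gas phase. Against that value, the blind forecast of 47.0 kcal/mol for the barrier in electronic energy above the minimum at the reactant end of the path at ωB97M-V/def2-TZVP//B3LYP-D3(BJ)/def2-SVP in the gas phase came out 7.3 kcal/mol too low.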